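`CS[c:6]1o[cH:9][cH:7][cH:5]1.O=C[CH:2]=[CH2:3]`

Two new bonds have to be made, C6-C3 and C9-C2, and none of the drawn bonds has to be broken outright. The furan `CS[c:6]1o[cH:9][cH:7][cH:5]1` carries a methylthio group on C6, next to the ring oxygen, and a hydrogen on C9 at the other side of that oxygen. The alkene `O=C[CH:2]=[CH2:3]` carries its aldehyde group on C2 and ends in the methylene carbon C3. In the product `CS[C@:6]12O[C@H:9]([CH:7]=[CH:5]1)[C@H:2](C=O)[CH2:3]2` the bond C5-C7 rises to a double bond. Each of C6-C5, C7-C9 and C3-C2 drops to a single bond. The oxygen then bridges C6 and C9, so the product is bicyclic. At the saddle point the reacting atoms form a ring of six atoms; its shape is endo, with the enal s-cis. The saddle point and the minima on both sides were optimised at B3LYP-D3(BJ)/def2-SVP; every other level enters as a single point on those geometries.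

How high is the barrier of this step, and by how much does the number differ from one level to another? A convention comes before any energy: unless something else is named, an energy here is an electronic energy at B3LYP-D3(BJ)/def2-SVP in the gas phase, and a barrier is counted from the separated molecules. The shifts are taken from the geometry's own level. For the Minnesota level, going from B3LYP-D3(BJ)/def2-SVP to M06-2X/6-311+G(d,p)//B3LYP-D3(BJ)/def2-SVP, in electronic energy in the gas phase, raises the barrier, counted from the separated molecules, by 2.1 kcal/mol. With the range-separated family next, going from B3LYP-D3(BJ)/def2-SVP to ωB97X-D/def2-SVP//B3LYP-D3(BJ)/def2-SVP, in electronic energy in the gas phase, raises the barrier, counted from the separated molecules, by 2.8 kcal/mol. Keeping that family and changing the basis set, going from B3LYP-D3(BJ)/def2-SVP to ωB97X-D/6-311+G(d,p)//B3LYP-D3(BJ)/def2-SVP, in electronic energy in the gas phase, raises the barrier, counted from the separated molecules, by 4.5 kcal/mol. Finally, going from B3LYP-D3(BJ)/def2-SVP to ωB97M-V/def2-TZVP//B3LYP-D3(BJ)/def2-SVP, in electronic energy in the gas phase, raises the barrier, counted from the separated molecules, by 4.7 kcal/mol.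

The barriers themselves come in the same order. The optimisation itself yields a barrier of 14.1 kcal/mol in electronic energy above the separated molecules at B3LYP-D3(BJ)/def2-SVP in the gas phase. The single points then give a barrier of 16.2 kcal/mol in electronic energy above the separated molecules at M06-2X/6-311+G(d,p)//B3LYP-D3(BJ)/def2-SVP in the gas phase. Next stands a barrier of 17.0 kcal/mol in electronic energy above the separated molecules at ωB97X-D/def2-SVP//B3LYP-D3(BJ)/def2-SVP in the gas phase. With the other basis set the calculation has a barrier of 18.7 kcal/mol in electronic energy above the separated molecules at ωB97X-D/6-311+G(d,p)//B3LYP-D3(BJ)/def2-SVP in the gas phase. The series closes with a barrier of 18.8 kcal/mol in electronic energy above the separated molecules at ωB97M-V/def2-TZVP//B3LYP-D3(BJ)/def2-SVP in the gas phase.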